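Look at the step as you see it drawn, and read off which groups sit at the reacting atoms: `C/[N+:5]([CH2-:8])=[CH:6]\[C:9](C)=[O:1].FC(F)(F)[C:3]#[CH:4]>>C[N:5]1[CH2:8][C:3](C(F)(F)F)=[CH:4][C@@H:6]1[C:9](C)=[O:1]`. As drawn, from left to right, this step is a 1,3-dipolar cycloaddition of an azomethine ylide to an alkyne.

What do you find on the left? The azomethine ylide has N5 at its centre, with a formal positive charge and a methyl group. One neighbour of N5, C8, is a methylene end with a formal negative charge. The other neighbour, C6, is double-bonded to N5 and carries one hydrogen and an acetyl group, whose carbonyl is C9-O1. In the alkyne, C3 carries a trifluoromethyl group, C4 carries a hydrogen, and C4-C3 is a triple bond.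

And what is the molecule on the right? It is a ring of five atoms, one of them a nitrogen, with one carbon-carbon double bond in it. Which bonds are new? Two bonds form, C6-C4 and C8-C3. Which are gone? The triple bond of the alkyne is gone, and C4-C3 is a double bond in the product. The double bond at N5 is gone as well: N5 has three single bonds and neither formal charge remains. C6 now has four different neighbours, namely hydrogen, the acetyl group, N5 and C4, and the drawing gives it one configuration.

One set of geometries, optimised at B3LYP-D3(BJ)/def2-SVP, serves both levels; reaction energies are differences between the separate, relaxed molecules of the two sides; all energies are electronic energies in the gas phase. This step's reaction energy reads -78.5 kcal/mol at B3LYP-D3(BJ)/def2-SVP and -71.3 kcal/mol at B3LYP-D3(BJ)/def2-TZVP, a shift of +7.2 kcal/mol. In this class, with 482 steps counted, the same change of level shifts the reaction energy by +7.2 kcal/mol in the median, by +5.8 kcal/mol to +8.2 kcal/mol in eight of ten; this step is among those counted and lies inside that span. With a further step of this class in hand, the estimate of the reaction energy at B3LYP-D3(BJ)/def2-TZVP is the value at B3LYP-D3(BJ)/def2-SVP plus 7.2 kcal/mol, usually to within 1.4 kcal/mol (how far the span above reaches from its median); that margin is on the change of level alone. Worked on this step, -78.5 kcal/mol plus 7.2 kcal/mol makes -71.3 kcal/mol: the value at B3LYP-D3(BJ)/def2-TZVP, to the tenth.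

How often such an estimate holds was counted on some computed cases of the class; for further cases it may hold less often.

B3LYP-D3(BJ)/def2-TZVP puts this step's reaction energy too high: on the same geometries ωB97M-V/def2-TZVP gives -82.7 kcal/mol.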